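`COC(=O)C[N+:7](=[CH2:3])[CH-:4][C:6](C)=[C:8](C)[CH3:9]>>COC(=O)C[N:7]([CH3:3])/[CH:4]=[C:6](/C)[C:8](C)=[CH2:9]`

`CC(=O)OC[N+:7](=[CH2:3])[CH-:4][C:6](C)=[C:8](C)[CH3:9]>>CC(=O)OC[N:7]([CH3:3])/[CH:4]=[C:6](/C)[C:8](C)=[CH2:9]`

Read from left to right, both reactions drawn here are of one class: each is a [1,6] shift of hydrogen from a methyl group, cis to the dipole on the far carbon of the vinyl group, to the methylene end of a vinyl azomethine ylide, giving an N-methyl-1-aminodiene.

Both reactions share one skeleton and one set of reacting atoms. In the (methoxycarbonyl)methyl member and in the acetoxymethyl member alike, N7 carries a formal positive charge, is doubly bonded to the methylene carbon C3 and is singly bonded to C4, which carries a formal negative charge. C4 is joined to C6, which bears a methyl group and is doubly bonded to C8; C8 bears a methyl group and the methyl carbon C9, the source of H9. In both, H9-C9 breaks and H9-C3 forms in the same step. C9-C8 rises to a double bond, C6-C4 rises to a double bond, C8-C6 drops to a single bond, and N7-C3 drops to a single bond. The one changed group is the third substituent on N7. In the (methoxycarbonyl)methyl member it is a methylene carbon bearing a methyl ester, joined through the carbonyl carbon; in the acetoxymethyl member it is a methylene carbon bearing an acetate, joined through oxygen. This group sits on N7, the atom bonded to C3, which takes up H9. Each product is a neutral aminodiene: C3 is a methyl group on N7, the diene runs over C4, C6, C8 and C9, and the group on N7 stands unaltered.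

The barriers are given in electronic energy, all of them at B3LYP-D3(BJ)/def2-SVP; both members' barriers are counted from the reactant at its lowest located minimum; the energies in both media rest on the geometries optimised in the gas phase; which barrier is the lower is said only for gaps over 1.0 kcal/mol. The barriers in the gas phase are 3.1 kcal/mol for the (methoxycarbonyl)methyl member and 2.0 kcal/mol for the acetoxymethyl member: the acetoxymethyl member has the lower barrier, by 1.1 kcal/mol. In a conductor-like polarizable continuum model of acetonitrile one finds a barrier of 3.9 kcal/mol for the (methoxycarbonyl)methyl member and of 2.2 kcal/mol for the acetoxymethyl member, a gap of 1.7 kcal/mol with the acetoxymethyl member as the lower. The barriers move by +0.8 kcal/mol for the (methoxycarbonyl)methyl member and by +0.2 kcal/mol for the acetoxymethyl member between the gas phase and the conductor-like model of acetonitrile; the acetoxymethyl member's barrier less the (methoxycarbonyl)methyl member's makes a gap of -1.1 kcal/mol before the change and of -1.7 kcal/mol after, a move of 0.6 kcal/mol. With 41 pairs of 49 reactions of this class counted, the same change of medium moves a barrier by 0.4 kcal/mol in the median and a pair's gap by 0.3 kcal/mol, sizes without sign; eight of ten gaps move by 0.5 kcal/mol or less; of the 23 pairs whose gap is called in the gas phase, the order in the conductor-like model of acetonitrile is the same in 22, the reverse in none and too close to call in 1; the count takes in this pair too. If a further pair of this class is in question, take the gap in the gas phase as the estimate of the gap in the conductor-like model of acetonitrile, usually to within 0.5 kcal/mol; against a gap's 0.3 kcal/mol, a barrier's own median move is 0.4 kcal/mol: more, but not twice as much; how true the continuum model is lies outside these numbers. With 0.6 kcal/mol, the move of this pair's gap lies beyond the allowance of 0.5 kcal/mol; the order of the two holds, with the acetoxymethyl member the lower in the gas phase as in the conductor-like model of acetonitrile.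

How often such an estimate holds was counted on some computed cases of the class; for further cases it may hold less often.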